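Look at what sits on the reacting atoms in `N#Cc1cccc([N:8]=[N+:3]=[N-:9])c1.C1CC1[C:5]#[CH:4]>>N#Cc1cccc(-[n:8]2[n:3][n:9][c:5](C3CC3)[cH:4]2)c1`. N8 carries the aryl ring, and a cyano group stands meta on that ring. N3 is the middle nitrogen of the azide and N9 its terminal one. On the alkyne, C5 bears the cyclopropyl group and C4 bears a hydrogen. Two new bonds must form, N8-C4 and N9-C5, and they close a five-membered ring.

The step drawn here, read from left to right, is a 1,3-dipolar cycloaddition of an azide to an alkyne.

The forecaster reasoned that this alkyne should stay an ordinary, unactivated partner. It judged the cyclopropyl group a weak donor that should help only a little. The forecaster thought the barrier should sit a bit below that of an unactivated pair, with the cyano group drawing electron density from the azide. The forecaster expected a strongly downhill step, with two pi bonds traded for two sigma bonds and a triazole ring gained.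

To put a number on the climb, we need to fix our terms. The setting, unless another is named: electronic energy, ωB97M-V/def2-TZVP//B3LYP-D3(BJ)/def2-SVP, the gas phase, with a barrier measured from the separated molecules. The saddle point stands at a barrier of 20.0 kcal/mol at ωB97M-V/def2-TZVP//B3LYP-D3(BJ)/def2-SVP in the gas phase, in electronic energy, above the separated molecules. On the height of that climb, the blind forecast of 24.5 kcal/mol for the barrier in electronic energy above the separated molecules at ωB97M-V/def2-TZVP//B3LYP-D3(BJ)/def2-SVP in the gas phase came out 4.5 kcal/mol too high.

Now we walk through the kinds of energy, starting from this bare electronic value. Zero-point energy is the vibrational energy that a molecule keeps even at absolute zero. With that term in place we reach a barrier of 20.6 kcal/mol at ωB97M-V/def2-TZVP//B3LYP-D3(BJ)/def2-SVP in the gas phase, in electronic energy with zero-point energy, above the separated molecules. Enthalpy brings us to a barrier of 20.4 kcal/mol at ωB97M-V/def2-TZVP//B3LYP-D3(BJ)/def2-SVP in the gas phase, in enthalpy, above the separated molecules. Free energy comes next, with a barrier of 31.4 kcal/mol at ωB97M-V/def2-TZVP//B3LYP-D3(BJ)/def2-SVP in the gas phase, in free energy (harmonic, 1 atm), above the separated molecules. Our treatment of the low modes then gives a barrier of 33.3 kcal/mol at ωB97M-V/def2-TZVP//B3LYP-D3(BJ)/def2-SVP in the gas phase, in free energy (low modes after Grimme, 1 atm), above the separated molecules. For the standard state, we write up a barrier of 29.5 kcal/mol at ωB97M-V/def2-TZVP//B3LYP-D3(BJ)/def2-SVP in the gas phase, in free energy (harmonic, 1 M), above the separated molecules. Beside it goes a barrier of 31.4 kcal/mol at ωB97M-V/def2-TZVP//B3LYP-D3(BJ)/def2-SVP in the gas phase, in free energy (low modes after Grimme, 1 M), above the separated molecules.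

Let us return to electronic energy and change the method. Keeping the structures of the saddle point and of the minima on both sides as B3LYP-D3(BJ)/def2-SVP gave them, the barrier in electronic energy above the separated molecules in the gas phase is 14.3 kcal/mol at B3LYP-D3(BJ)/def2-SVP, 12.8 kcal/mol at B3LYP-D3(BJ)/6-31G(d), 20.5 kcal/mol at M06-2X/6-311+G(d,p), 21.9 kcal/mol at ωB97X-D/def2-TZVP and 20.0 kcal/mol at ωB97M-V/def2-TZVP. We take the comparisons one at a time. With B3LYP-D3(BJ)/def2-SVP as the reference, B3LYP-D3(BJ)/6-31G(d)//B3LYP-D3(BJ)/def2-SVP gives a barrier, counted from the separated molecules, that is 1.5 kcal/mol lower, in electronic energy in the gas phase. Likewise, with B3LYP-D3(BJ)/def2-SVP as the reference, M06-2X/6-311+G(d,p)//B3LYP-D3(BJ)/def2-SVP gives a barrier, counted from the separated molecules, that is 6.2 kcal/mol higher, in electronic energy in the gas phase. In the same way, with B3LYP-D3(BJ)/def2-SVP as the reference, ωB97X-D/def2-TZVP//B3LYP-D3(BJ)/def2-SVP gives a barrier, counted from the separated molecules, that is 7.6 kcal/mol higher, in electronic energy in the gas phase.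

We add solvent at the end of this survey. Here, the barrier, counted from the separated molecules, rises by 1.2 kcal/mol on the way from the gas phase into a conductor-like polarizable continuum model of toluene, at B3LYP-D3(BJ)/def2-SVP, in electronic energy. With the other model of that solvent, the barrier, counted from the separated molecules, moves by 0.1 kcal/mol on the way from the gas phase into the SMD (solvation model based on density) continuum model of toluene, at B3LYP-D3(BJ)/def2-SVP, in electronic energy: the two values count as about the same. Then, the barrier, counted from the separated molecules, rises by 2.1 kcal/mol on the way from the gas phase into a conductor-like polarizable continuum model of acetonitrile, at B3LYP-D3(BJ)/def2-SVP, in electronic energy. Finally, the barrier, counted from the separated molecules, rises by 1.1 kcal/mol on the way from the gas phase into the SMD (solvation model based on density) continuum model of acetonitrile, at B3LYP-D3(BJ)/def2-SVP, in electronic energy.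

Where does the step lead? The path closes with a -65.9 kcal/mol reaction energy at ωB97M-V/def2-TZVP//B3LYP-D3(BJ)/def2-SVP in the gas phase, in electronic energy, between the minima at the two ends of the path. The same ends show a -64.2 kcal/mol reaction energy at B3LYP-D3(BJ)/def2-SVP in the gas phase, in electronic energy, between the minima at the two ends of the path. We also find a -72.1 kcal/mol reaction energy at ωB97M-V/def2-TZVP//B3LYP-D3(BJ)/def2-SVP in the gas phase, in electronic energy, between the separate, relaxed molecules of the two sides. The blind forecast of -63.0 kcal/mol for the reaction energy in electronic energy between the separate, relaxed molecules of the two sides at ωB97M-V/def2-TZVP//B3LYP-D3(BJ)/def2-SVP in the gas phase came out 9.1 kcal/mol too high.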